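`CC(C)/[CH:6]=[S+:8]/[O-:4].c1ccc([C:7]#[CH:1])nc1`

The bonds of this step change in a ring of five atoms, C6, S8, O4, C7 and C1, laid out in the reaction as drawn: `CC(C)/[CH:6]=[S+:8]/[O-:4].c1ccc([C:7]#[CH:1])nc1>>CC(C)[C@H:6]1[S:8][O:4][C:7](c2ccccn2)=[CH:1]1`. As drawn, from left to right, this step is a 1,3-dipolar cycloaddition of a sulfine (a thiocarbonyl oxide) to an alkyne. The sulfine brings the chain C6, S8, O4, with the isopropyl group on C6. The alkyne brings its terminal carbon C1 and also C7, which carries the pyridine ring. Two bonds form, C6-C1 and O4-C7. C6-S8 drops to a single bond. C1-C7 is a triple bond on the left and a double bond on the right. The product as drawn holds a five-membered ring.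

How high is the saddle point between these two ends? One saddle point carries several correct barriers. Which kind of energy does a given number use, and from which zero does its count begin?

What follows is electronic energy at ωB97M-V/def2-TZVP on geometries from B3LYP-D3(BJ)/def2-SVP in the gas phase wherever nothing else is named, with each barrier counted from the separated molecules. Starting from the bare electronic energy, the step has a barrier of 20.2 kcal/mol in electronic energy above the separated molecules at ωB97M-V/def2-TZVP//B3LYP-D3(BJ)/def2-SVP in the gas phase. What happens once vibrations enter the count? The next kind of energy gives a barrier of 20.9 kcal/mol in electronic energy with zero-point energy above the separated molecules at ωB97M-V/def2-TZVP//B3LYP-D3(BJ)/def2-SVP in the gas phase. The calculation also has a barrier of 20.7 kcal/mol in enthalpy above the separated molecules at ωB97M-V/def2-TZVP//B3LYP-D3(BJ)/def2-SVP in the gas phase. Then comes a barrier of 33.1 kcal/mol in free energy (harmonic, 1 atm) above the separated molecules at ωB97M-V/def2-TZVP//B3LYP-D3(BJ)/def2-SVP in the gas phase. A separate treatment of the low modes gives a barrier of 34.5 kcal/mol in free energy (low modes after Grimme, 1 atm) above the separated molecules at ωB97M-V/def2-TZVP//B3LYP-D3(BJ)/def2-SVP in the gas phase. A standard state is the reference concentration of each species to which a free energy is referred, and for dissolved species that reference is a molar concentration. Taken to that state, the harmonic treatment gives a barrier of 31.2 kcal/mol in free energy (harmonic, 1 M) above the separated molecules at ωB97M-V/def2-TZVP//B3LYP-D3(BJ)/def2-SVP in the gas phase. The treatment of the low modes, taken likewise, gives a barrier of 32.7 kcal/mol in free energy (low modes after Grimme, 1 M) above the separated molecules at ωB97M-V/def2-TZVP//B3LYP-D3(BJ)/def2-SVP in the gas phase.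

Where else can a count begin? A second zero gives a barrier of 26.9 kcal/mol in electronic energy above the complex of the two partners at ωB97M-V/def2-TZVP//B3LYP-D3(BJ)/def2-SVP in the gas phase. Its free-energy counterpart is a barrier of 28.2 kcal/mol in free energy (harmonic, 1 atm) above the complex of the two partners at ωB97M-V/def2-TZVP//B3LYP-D3(BJ)/def2-SVP in the gas phase. Counted from the complex of the two partners the barrier in electronic energy at B3LYP-D3(BJ)/def2-SVP in the gas phase is 10.0 kcal/mol higher than counted from the separated molecules. One caution: in a basis of this size each partner borrows the other's basis functions once the two are close, which lowers the complex and the transition state by a few kcal/mol against the separated molecules (basis-set superposition).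

Where does the step lead? The step has a -50.6 kcal/mol reaction energy in electronic energy between the minima at the two ends of the path at ωB97M-V/def2-TZVP//B3LYP-D3(BJ)/def2-SVP in the gas phase. The same path shows a -60.8 kcal/mol reaction energy in electronic energy between the minima at the two ends of the path at B3LYP-D3(BJ)/def2-SVP in the gas phase.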